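How high is the barrier for `C[Si:7](C)(C)[CH2:6][C:1](c1ccc(C#N)cc1)=[O:9]>>C[Si:7](C)(C)[O:9][C:1](c1ccc(C#N)cc1)=[CH2:6]`, and what does its transition state look like?

The forecaster's first thought on seeing these structures was that the silyl group should be able to reach over to the carbonyl oxygen. Let us check how the atoms are joined, because you can read that straight from the drawing. In the reactant `C[Si:7](C)(C)[CH2:6][C:1](=[O:9])c1ccc(C#N)cc1`, Si7 is bonded to the methylene carbon C6, C6 is bonded to the carbonyl carbon C1, and C1 carries O9. In the product `[CH2:6]=[C:1]([O:9][Si:7](C)(C)C)c1ccc(C#N)cc1`, Si7 is bonded to O9, and C1 and C6 are joined by a double bond. The aryl ring with its para cyano group stays on C1 on both sides of the arrow.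

The step drawn here, read from left to right, is a 1,3-shift of a silyl group from carbon to oxygen.

Compare the two drawings and you can name the changes. The Si7-C6 bond breaks and the new Si7-O9 bond forms. C1-O9 drops to a single bond and C6-C1 rises to a double bond.

Now follow the forecaster's reasoning on the energy. The forecaster reasoned that silicon would readily expand its coordination, and that the cyclic arrangement would then cost less than for a carbon analogue. The forecaster argued that the cyano group would make the oxygen somewhat less nucleophilic toward silicon. It also reasoned that the same group would stabilize carbanion-like character on C6. The forecaster judged that these two effects would roughly balance. The barrier should therefore be the typical one for the unsubstituted case.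

The geometry came next in that reasoning. Silicon was expected to be pentacoordinate-like at the saddle point. The forecaster expected the bond to C6 to be stretched past its normal length. The bond to O9 should still be long compared with the product. Both bonds should be roughly half made or unmade, which would make the transition state central.

That is as far as the structures can take anyone, so now we open the calculation and go through the same items one at a time. Start with the bond that silicon is leaving. The calculation starts from Si7-C6 measuring 1.92 Å at the reactant end of the path and arrives at Si7-C6 measuring 2.30 Å at the transition state. The forecast of 2.25 Å for Si7-C6 was 0.05 Å too short, which counts as a hit.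

Now take the bond that silicon is moving toward. The optimised path ends with Si7-O9 measuring 1.71 Å at the product end of the path, and its saddle point has Si7-O9 measuring 2.00 Å at the transition state. The forecast of 2.05 Å for Si7-O9 was 0.05 Å too long, which counts as a hit.

The saddle point carries a single imaginary frequency of 424i cm-1. Si7-C6 makes up 69% of the stretching of the two forming and breaking bonds in the imaginary mode, and Si7-O9 makes up 31% of the stretching of the two forming and breaking bonds in the imaginary mode.

How far have the bonds come by then? Here by bond order is meant the Wiberg bond order in the IAO basis, by charge the IAO charge, at B3LYP-D3(BJ)/def2-SVP. The saddle point has a bond order of 0.39 for Si7-O9 at the transition state and a bond order of 0.36 for Si7-C6. The two bonds to C1 stand at a bond order of 1.37 for C6-C1 and a bond order of 1.34 for C1-O9. Si7-O9 has made 52% of its change in bond order, and Si7-C6 has made 56% of its change in bond order. At the transition state, Si7-C6 and Si7-O9 are about equally far along. The path has a single stage. The blind forecast that the transition state would be central holds: the saddle point is central.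

We can now return to the energy, the first part of your question. The level is ωB97M-V/def2-TZVP//B3LYP-D3(BJ)/def2-SVP in the gas phase and the energies are given in electronic energy, unless something else is named; a barrier is counted from the minimum at the reactant end of the path. For the step as a whole, the calculation has a reaction energy in electronic energy between the minima at the two ends of the path at ωB97M-V/def2-TZVP//B3LYP-D3(BJ)/def2-SVP in the gas phase that comes to -9.9 kcal/mol.

The surrounding medium comes next. Going from the gas phase to the SMD (solvation model based on density) continuum model of acetonitrile at B3LYP-D3(BJ)/def2-SVP, in electronic energy, raises the barrier, counted from the reactant at its lowest located minimum, by 1.5 kcal/mol. Going from the gas phase to the SMD (solvation model based on density) continuum model of toluene at B3LYP-D3(BJ)/def2-SVP, in electronic energy, moves the barrier, counted from the reactant at its lowest located minimum, by 0.7 kcal/mol, which counts as about the same.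

That leaves the climb itself. Keeping the structures of the saddle point and of the minima on both sides as B3LYP-D3(BJ)/def2-SVP gave them, the barrier in electronic energy above the minimum at the reactant end of the path in the gas phase is 34.0 kcal/mol at B3LYP-D3(BJ)/def2-SVP, 32.2 kcal/mol at B3LYP/6-31G(d), 33.4 kcal/mol at B3LYP-D3(BJ)/6-31G(d), 33.1 kcal/mol at PBE0-D3(BJ)/def2-SVP and 30.5 kcal/mol at ωB97M-V/def2-TZVP. The blind forecast of 31.0 kcal/mol for the barrier in electronic energy above the minimum at the reactant end of the path at ωB97M-V/def2-TZVP//B3LYP-D3(BJ)/def2-SVP in the gas phase was 0.5 kcal/mol too high, which counts as a hit.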